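Three bonds concern us in `CO[B:7](OC)[CH2:8][C:3]#[C:6]C(F)(F)F.FC(F)(F)[CH:5]=[O:2]>>CO[B:7](OC)[O:2][C@@H:5](C(F)(F)F)[C:6](C(F)(F)F)=[C:3]=[CH2:8]`: C6-C5 forms, B7-O2 forms and C8-B7 breaks. As drawn, from left to right, this step is a propargylboration of an aldehyde, in which the far end of the triple bond takes the carbonyl carbon over a ring of six. Partner A is `CO[B:7]([CH2:8][C:3]#[C:6]C(F)(F)F)OC`, which bears C3, C6, B7 and C8, and partner B is `[O:2]=[CH:5]C(F)(F)F`, which bears O2 and C5.

Let us read the drawing slowly. Boron carries two methoxy groups and the methylene carbon C8. C8 is joined to C3, and the triple bond runs from C3 to C6, which bears a trifluoromethyl group. In partner B, the carbonyl carbon C5 bears a hydrogen and a second trifluoromethyl group. On the product side, C3-C8 rises to a double bond, the link between C6 and C3 is drawn double, and O2-C5 drops to a single bond.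

That leaves us with open questions. Which partner gives electrons to which? How far has each of the three bonds come at the saddle point? How high is the climb, and where does the step end?

Take the electrons. Between the frontier orbitals, the gap from the HOMO of partner A to the LUMO of partner B at B3LYP-D3(BJ)/def2-SVP, 5.4 eV, is smaller than the gap from the HOMO of partner B to the LUMO of partner A at B3LYP-D3(BJ)/def2-SVP, 8.6 eV. For charge and progress we need a yardstick: bond orders are Wiberg bond orders in the IAO basis and charges are IAO charges, at B3LYP-D3(BJ)/def2-SVP. In the charges, partner A has taken up 0.08 e of charge at the transition state.

Now the saddle point, which has a single imaginary frequency of 239i cm-1. The optimised structure shows lengths of 2.38 Å for C6-C5 and 1.63 Å for B7-O2 and 1.73 Å for C8-B7 at the transition state. On progress, B7-O2 has made 54% of its change in bond order, and C8-B7 has made 26% of its change in bond order. Turning to the new carbon-carbon bond, C6-C5 has made 22% of its change in bond order. Do the breaking bond and this new bond move as a pair? In the calculation, along the path C8-B7 and C6-C5 change together. What of the path as a whole? The path runs in two stages through a single transition state, with no minimum between them. For its place on that path, this is an early transition state.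

We can now put energies on the board. Unless something else is named, barriers are counted from the complex of the two partners and given in electronic energy, in the gas phase, at PBE0-D3(BJ)/def2-TZVP//B3LYP-D3(BJ)/def2-SVP. The calculation gives an 11.7 kcal/mol barrier at PBE0-D3(BJ)/def2-TZVP//B3LYP-D3(BJ)/def2-SVP in the gas phase, in electronic energy, above the complex of the two partners. At the far side of the saddle point, the computed path closes with a reaction energy of -47.5 kcal/mol at PBE0-D3(BJ)/def2-TZVP//B3LYP-D3(BJ)/def2-SVP in the gas phase, in electronic energy, between the minima at the two ends of the path.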